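We begin where the forecaster began, with the drawn step on the board: `F[C:1]([CH2:6][C@H:7](c1ccccc1)[CH:4]=[CH2:2])=[CH2:9]>>F[C:1](=[CH2:6])[CH2:9][CH2:2]/[CH:4]=[CH:7]\c1ccccc1`. The step drawn here, read from left to right, is a Cope rearrangement. The first thing the forecaster thought about was the ring that six atoms would close: C9, C1, C6, C7, C4 and C2. We can read the rest off the drawing. C7-C6 breaks and C2-C9 forms. C4-C7 rises to a double bond and C2-C4 drops to a single bond. C6-C1 rises to a double bond and C1-C9 drops to a single bond. C7 carries the phenyl group and C1 carries the fluorine. The ring here is a boat, so its six atoms lie roughly as in the boat form of cyclohexane, not as in its chair form.

Now let us follow the forecaster's line. The forecaster reasoned that a boat would be costly to reach. The two allyl halves would lie eclipsed, and their inner hydrogens would come into closer contact. The phenyl group on C7 should stabilize partial radical character at that carbon. That help should take something off the barrier. The fluorine on C1 was expected to have only a small effect on the barrier. For the geometry, the forecaster pictured both partial bonds as stretched. The breaking bond C7-C6 should be the longer of the two because of the phenyl group. The forecaster assumed that the product would lie below the reactant, with the phenyl group conjugated to the new C4-C7 double bond. The forecaster concluded that the transition state would be central because the bond orders would be roughly balanced and the product would lie below the reactant.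

So we go to the geometry, and we take C7-C6 now. The calculation has a C7-C6 distance of 1.55 Å at the reactant end of the path and a C7-C6 distance of 2.25 Å at the transition state. The forecast of 2.28 Å for C7-C6 came out 0.03 Å too long, which counts as a hit.

Next on the board is C2-C9. The optimised path has a C2-C9 distance of 1.55 Å at the product end of the path and a C2-C9 distance of 2.28 Å at the transition state. The forecast of 2.10 Å for C2-C9 came out 0.18 Å too short. Side by side, C2-C9 at the transition state, 2.28 Å, and C7-C6, 2.25 Å, are about the same.

How far has each bond come? For that question, charges are IAO charges and bond orders are Wiberg bond orders in the IAO basis, at B3LYP-D3(BJ)/def2-SVP. The saddle point carries C7-C6 with a bond order of 0.38 at the transition state and C2-C9 with a bond order of 0.35. Around the ring we read C4-C7 with a bond order of 1.39 and C2-C4 with a bond order of 1.52. On the fluorine side we read C6-C1 with a bond order of 1.42 and C1-C9 with a bond order of 1.46. C2-C9 has covered 35% of the way to its product bond order, and C7-C6 has covered 61% of the way to its product bond order. At the transition state, C2-C9 is less advanced than C7-C6. On average the two forming and breaking bonds stand at 48% of their change in bond order at the transition state. The same structure has a synchronicity of 0.73 at the transition state. The blind forecast that the transition state would be central holds: this is a central transition state.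

That leaves the energy. For all that we write from here on, unless the sentence names something else, read every energy as electronic energy at ωB97M-V/def2-TZVP on geometries from B3LYP-D3(BJ)/def2-SVP in the gas phase and every barrier as measured from the reactant at its lowest located minimum. Across the whole step we have a -1.1 kcal/mol reaction energy at ωB97M-V/def2-TZVP//B3LYP-D3(BJ)/def2-SVP in the gas phase, in electronic energy, between the reactant and the product, each at its lowest located minimum. Along the way, the path runs in one stage. For the climb to the saddle point, the calculation gives a 46.7 kcal/mol barrier at ωB97M-V/def2-TZVP//B3LYP-D3(BJ)/def2-SVP in the gas phase, in electronic energy, above the reactant at its lowest located minimum. The blind forecast of 37.0 kcal/mol for the barrier in electronic energy above the reactant at its lowest located minimum at ωB97M-V/def2-TZVP//B3LYP-D3(BJ)/def2-SVP in the gas phase came out 9.7 kcal/mol too low.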